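What could the forecaster see, and what lay out of its sight? It could see the drawn structures, the bonds that change, the level, the medium and the questions asked. It could see no number from the calculation: no energy, no length, no bond order. Partner A is `[CH-:5]=[N+:8]=[CH:3]C`, which bears C3, C5 and N8, and partner B is `[CH2:1]=[CH:9]O`, which bears C1 and C9. As drawn, C1-C5 forms and C9-C3 forms, while C9-C1 drops to a single bond and C3-N8 drops to a single bond. The drawn product is a five-membered ring.

What can be argued from that alone? The forecaster reasoned that partner A would be a highly reactive dipole with a high-lying filled orbital. It reasoned that the hydroxyl group would raise the filled orbital of partner B. The forecaster concluded that both partners would be nucleophilic, so that the filled orbital of partner B would feed the empty orbital of partner A. It judged that this pairing would be less favourable than one with an electron-poor alkene. The forecaster concluded that the barrier would be low yet not negligible.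

The same reasoning should reach the geometry. The forecaster reasoned that C1 would be the most nucleophilic site of partner B. It assumed that C5 would carry the largest coefficient in the empty orbital of partner A. The forecaster concluded that C1-C5 would be the shorter forming bond at the transition state, and that C9-C3 would be the longer one. It reasoned that a strongly exothermic ring closure over a small barrier should have an early transition state. Both forming bonds should then still be long.

Which numbers would settle this? To begin with, what kind of path has to be measured? The path runs in one stage, and its saddle point has a single imaginary frequency of 442i cm-1.

How long are the forming bonds there? The optimised structure has C1-C5 at 2.34 Å at the transition state. The forecast of 2.20 Å for C1-C5 was 0.14 Å too short, which counts as a hit. The other forming bond comes next, with C9-C3 at 2.51 Å. The forecast of 2.55 Å for C9-C3 was 0.04 Å too long, which counts as a hit.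

What does the motion across the saddle point involve? C1-C5 makes up 57% of the stretching of the two forming bonds in the imaginary mode, and C9-C3 makes up 43% of the stretching of the two forming bonds in the imaginary mode.

How much bonding stands behind those lengths? By bond order is meant the Wiberg bond order in the IAO basis, by charge the IAO charge, at B3LYP-D3(BJ)/def2-SVP. The saddle point carries a bond order of 0.28 for C1-C5 at the transition state and a bond order of 0.24 for C9-C3. On the old multiple bonds the calculation has a bond order of 1.61 for C9-C1 and a bond order of 1.39 for C3-N8.

Where does that place the saddle point along the path? C1-C5 stands at 27% of its change in bond order, and C9-C3 stands at 24% of its change in bond order. C1-C5 and C9-C3 are about equally far along at the transition state. On average the two forming bonds stand at 26% of their change in bond order at the transition state. The blind forecast that the transition state would be early holds: the transition state is early.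

How much charge has crossed between the partners at that point? Partner A has given up 0.05 e of charge at the transition state, and partner B has taken up 0.05 e of charge at the transition state.

What does it cost to reach this structure? What follows is electronic energy at ωB97M-V/def2-TZVP on geometries from B3LYP-D3(BJ)/def2-SVP in the gas phase wherever nothing else is named, with each barrier counted from the separated molecules. On partner A the calculation puts an electronic distortion energy of partner A of 13.1 kcal/mol at B3LYP-D3(BJ)/def2-SVP in the gas phase. For partner B there is an electronic distortion energy of partner B of 6.4 kcal/mol at B3LYP-D3(BJ)/def2-SVP in the gas phase. Against these stands an electronic interaction energy of -10.8 kcal/mol between the two distorted partners at the transition state at B3LYP-D3(BJ)/def2-SVP in the gas phase.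

That leaves the height of the barrier itself. Keeping the structures of the saddle point and of the minima on both sides as B3LYP-D3(BJ)/def2-SVP gave them, the barrier in electronic energy above the separated molecules in the gas phase is 8.8 kcal/mol at B3LYP-D3(BJ)/def2-SVP, 11.9 kcal/mol at M06-2X/def2-TZVP and 12.0 kcal/mol at ωB97M-V/def2-TZVP. The blind forecast of 9.0 kcal/mol for the barrier in electronic energy above the separated molecules at ωB97M-V/def2-TZVP//B3LYP-D3(BJ)/def2-SVP in the gas phase was 3.0 kcal/mol too low.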